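Question: for the reaction `[N-:9]=[N+:7]=[O:3].C[C:1](C)=[CH:2]OC(F)(F)F>>C[C:1]1(C)[O:3][N:7]=[N:9][C@@H:2]1OC(F)(F)F`, what does "the barrier" mean, and which numbers can stand for it?

Two bonds have to be made, O3-C1 and N9-C2, and none has to be broken outright. C1-C2 drops to a single bond, and so does O3-N7. The atoms O3, N7, N9, C2 and C1 make up the five-membered ring of the product, with two methyl groups on C1 and the trifluoromethoxy group on C2. The step drawn here, read from left to right, is a 1,3-dipolar cycloaddition of nitrous oxide to an alkene.

How high is the saddle point, in which kind of energy, and counted from where? Here the level is ωB97M-V/def2-TZVP//B3LYP-D3(BJ)/def2-SVP in the gas phase, energies are told in electronic energy and a barrier is measured from the separated molecules, save where something else is named. The bare electronic climb comes to a barrier of 31.2 kcal/mol in electronic energy above the separated molecules at ωB97M-V/def2-TZVP//B3LYP-D3(BJ)/def2-SVP in the gas phase.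

Zero-point energy is the next term to enter, and the step then has a barrier of 31.9 kcal/mol in electronic energy with zero-point energy above the separated molecules at ωB97M-V/def2-TZVP//B3LYP-D3(BJ)/def2-SVP in the gas phase. The enthalpy of activation is the heat taken up at constant pressure in going from the starting molecules to the saddle point, with zero-point and thermal energy included. For this step the calculation finds a barrier of 31.1 kcal/mol in enthalpy above the separated molecules at ωB97M-V/def2-TZVP//B3LYP-D3(BJ)/def2-SVP in the gas phase.

Free energy comes next, and the step faces a barrier of 43.3 kcal/mol in free energy (harmonic, 1 atm) above the separated molecules at ωB97M-V/def2-TZVP//B3LYP-D3(BJ)/def2-SVP in the gas phase. At B3LYP-D3(BJ)/def2-SVP in the gas phase, free energy (harmonic, 1 atm) in place of electronic energy raises the barrier, counted from the separated molecules, by 12.1 kcal/mol. A different treatment of the low modes yields a barrier of 43.5 kcal/mol in free energy (low modes after Grimme, 1 atm) above the separated molecules at ωB97M-V/def2-TZVP//B3LYP-D3(BJ)/def2-SVP in the gas phase. A change of standard state brings a barrier of 41.4 kcal/mol in free energy (harmonic, 1 M) above the separated molecules at ωB97M-V/def2-TZVP//B3LYP-D3(BJ)/def2-SVP in the gas phase. With both changes the step has a barrier of 41.6 kcal/mol in free energy (low modes after Grimme, 1 M) above the separated molecules at ωB97M-V/def2-TZVP//B3LYP-D3(BJ)/def2-SVP in the gas phase.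

From where is the barrier counted? A second count gives the step a barrier of 34.2 kcal/mol in electronic energy above the complex of the two partners at ωB97M-V/def2-TZVP//B3LYP-D3(BJ)/def2-SVP in the gas phase. The free-energy count from the same point yields a barrier of 38.4 kcal/mol in free energy (harmonic, 1 M) above the complex of the two partners at ωB97M-V/def2-TZVP//B3LYP-D3(BJ)/def2-SVP in the gas phase. Counted from the complex of the two partners the barrier in electronic energy at B3LYP-D3(BJ)/def2-SVP in the gas phase is 4.2 kcal/mol higher than counted from the separated molecules. The depth of the complex is no sharp number here: in a double-zeta basis close partners borrow each other's basis functions, and that lowers both the complex and the transition state by a few kcal/mol against the separated molecules.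

Where does the step lead? The path ends with a -9.1 kcal/mol reaction energy in electronic energy between the minima at the two ends of the path at ωB97M-V/def2-TZVP//B3LYP-D3(BJ)/def2-SVP in the gas phase. The calculation also yields a -2.6 kcal/mol reaction energy in electronic energy between the minima at the two ends of the path at B3LYP-D3(BJ)/def2-SVP in the gas phase.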